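`CC(=O)[CH:6]=[N+:3]=[N-:2].NC(=O)[CH:7]=[CH2:5]`

Notes to self on the bond changes. Two bonds have to be made: C6-C7 forms and N2-C5 forms. Nothing is marked as breaking. As drawn, C6-N3 drops to a single bond and C7-C5 drops to a single bond, while N3-N2 stays a double bond on both sides of the arrow. Whole step with labels: `CC(=O)[CH:6]=[N+:3]=[N-:2].NC(=O)[CH:7]=[CH2:5]>>CC(=O)[C@@H:6]1[N:3]=[N:2][CH2:5][C@H:7]1C(N)=O`.

Who is who. `CC(=O)[CH:6]=[N+:3]=[N-:2]` has the acetyl group on C6, then N3 with the formal plus charge and terminal N2 with the formal minus charge. `NC(=O)[CH:7]=[CH2:5]` has the primary amide group on C7, and C5 is the methylene end. C6 joins C7, N2 joins C5, so the acetyl-bearing carbon and the amide-bearing carbon are neighbours in `CC(=O)[C@@H]1N=NC[C@H]1C(N)=O`. That molecule holds a ring of five atoms as drawn.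

At the saddle point the reacting atoms C6, N3, N2, C5 and C7 form a ring of five atoms.

Bookkeeping point for later. The saddle point and the minima on both sides were optimised once. Every other level is a single point on those structures.

Questions to carry along. How high is the barrier at the level that gave the structures? What do the other two levels give for it? How is the reaction energy placed at each?

Convention for these notes: the level is B3LYP-D3(BJ)/def2-SVP in the gas phase and the energies are given in electronic energy, unless something else is named; a barrier is counted from the separated molecules.

Starting with the level of the optimisation, the calculation finds a barrier in electronic energy above the separated molecules at B3LYP-D3(BJ)/def2-SVP in the gas phase that comes to 9.2 kcal/mol. Beside it stands a reaction energy of -31.7 kcal/mol in electronic energy between the separate, relaxed molecules of the two sides at B3LYP-D3(BJ)/def2-SVP in the gas phase.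

Next level, going by the names. The single points yield a barrier in electronic energy above the separated molecules at B3LYP/6-31G(d)//B3LYP-D3(BJ)/def2-SVP in the gas phase that comes to 16.2 kcal/mol. As for the shift, set against B3LYP-D3(BJ)/def2-SVP, B3LYP/6-31G(d)//B3LYP-D3(BJ)/def2-SVP raises the barrier, counted from the separated molecules, by 7.0 kcal/mol, both in electronic energy in the gas phase. The two sides of the arrow are separated here by a reaction energy of -27.4 kcal/mol in electronic energy between the separate, relaxed molecules of the two sides at B3LYP/6-31G(d)//B3LYP-D3(BJ)/def2-SVP in the gas phase.

Then the third one. For the two sides of the arrow it has a reaction energy of -33.4 kcal/mol in electronic energy between the separate, relaxed molecules of the two sides at ωB97X-D/def2-TZVP//B3LYP-D3(BJ)/def2-SVP in the gas phase. The saddle point comes with a barrier in electronic energy above the separated molecules at ωB97X-D/def2-TZVP//B3LYP-D3(BJ)/def2-SVP in the gas phase that comes to 16.6 kcal/mol. As for its shift, set against B3LYP-D3(BJ)/def2-SVP, ωB97X-D/def2-TZVP//B3LYP-D3(BJ)/def2-SVP raises the barrier, counted from the separated molecules, by 7.4 kcal/mol, both in electronic energy in the gas phase.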